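Which groups sit on the reacting atoms as drawn? The step is drawn as `[BH3-:1][NH3+:9].CS(=O)(=O)/[N:3]=[CH:8]/c1ccccc1>>[BH2:1][NH2:9].CS(=O)(=O)[NH:3][CH2:8]c1ccccc1`. The amine borane on the left is a boron atom, B1, joined to a nitrogen atom, N9. B1 bears three hydrogens, H1 among them, and a formal negative charge. N9 bears three hydrogens, H9 among them, and a formal positive charge. Neither atom carries any carbon group.

The imine has its double bond between C8 and N3. N3 bears a methanesulfonyl group, joined through sulfur, and that sulfur holds two oxygens and a methyl group. C8 bears a phenyl ring and one hydrogen of its own.

The step drawn here, read from left to right, is a transfer of two hydrogens from an amine borane to an imine.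

Which hydrogen goes where? H1 starts on boron and ends on carbon: B1-H1 breaks and H1-C8 forms. H9 starts on one nitrogen and ends on the other: H9-N9 breaks and H9-N3 forms. That makes two bonds that form and two that break, all in the same step.

How do the reacting atoms line up? They make two bonded pairs, B1 with N9 and C8 with N3. Each hydrogen crosses from an atom of the one pair to an atom of the other, H1 between boron and carbon, H9 between the two nitrogens.

What happens to the bonds inside the pairs? C8-N3 drops to a single bond. B1-N9 is drawn as a single bond on both sides of the arrow, and the formal charges on its two atoms are gone on the right.

What comes out? From the amine borane comes a neutral molecule in which B1 and N9 each bear two hydrogens. From the imine comes a sulfonamide. Its N3 now bears the former H9 beside the methanesulfonyl group, and its C8 bears two hydrogens, the former H1 and the one it had from the start, beside the phenyl ring. The methanesulfonyl group and the phenyl ring stand on the right as they stood on the left.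

Energies are electronic, at B3LYP-D3(BJ)/def2-SVP in the gas phase, counted from the complex of the two partners; how far a bond has come means the share made of its change in Wiberg bond order between the path's two ends. 10.6 kcal/mol is the barrier, -21.5 kcal/mol the reaction energy. The saddle point has H9-N3 at 1.64 Å (bond order 0.19), H1-C8 at 1.38 Å (bond order 0.43), H9-N9 at 1.09 Å (bond order 0.70) and B1-H1 at 1.37 Å (bond order 0.50). There the four forming and breaking bonds have come 34% of their way on the mean; in its class, 36 steps computed alike, the median is 38% and eight of ten lie between 36% and 41%: this step lies under the lower end of that span. Halved at the median of their reaction energies, -19.1 kcal/mol, these steps show a median of 38% at the saddle points of the more downhill half and of 38% in the other half: in this class the two halves do not part clearly; this step is of the more downhill half. Three classes, computed alike and ordered by their median reaction energies, each with that median and, behind it, the median of how far the bonds have come at its saddle points: a retro-Diels-Alder loss of dinitrogen from the bicyclic adduct of an azine and an alkene, 196 steps: -35.2 kcal/mol, 39%; this step's class, 36 steps: -19.1 kcal/mol, 38%; a Diels-Alder reaction of an azine with an alkene, 210 steps: -7.0 kcal/mol, 42%. At the more reliable ωB97M-V/def2-TZVP the median reaction energy for the Diels-Alder reaction of an azine with an alkene would be about -13 kcal/mol in place of -7.0 kcal/mol.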